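Start with what the drawings show. In `N/[CH:8]=[N:3]/[C-:6]=[NH2+]` the reacting carbon C8 carries one hydrogen and an amino group and is double-bonded to N3. On the other side of N3 sits C6, drawn with a negative formal charge and double-bonded to a positively charged nitrogen that bears two hydrogens. The partner is `O=[CH2:2]`, where C2 is the carbonyl carbon and H2 is one of the hydrogens on it.

The product `N/[CH:6]=[N:3]/[CH:8](N)[CH:2]=O` tells what has to happen. C8-C2 forms, and C8 ends up as a carbon with four single bonds, holding the amino group and an aldehyde group. C2-H2 breaks and C6-H2 forms: the hydrogen leaves the carbonyl carbon and lands on the carbon that was drawn as an anion. As drawn, C8-N3 drops to a single bond, as does the bond from C6 to the positively charged nitrogen, and C6-N3 rises to a double bond. The formal charges are gone in the product. At the saddle point the reacting atoms C8, N3, C6, H2 and C2 form a ring of five atoms.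

The geometries come from B3LYP-D3(BJ)/def2-SVP, and every other level named below is an energy evaluated on those same structures. A synthetic chemist who meets a single barrier in a paper has two plain questions. How high is the climb at the level that gave the geometry? What do the other levels give for this very same step?

One convention is needed for the energies: barriers are counted from the separated molecules; unless something else is named they are given in electronic energy, in the gas phase, at B3LYP-D3(BJ)/def2-SVP. The geometry's own level returns a barrier of 12.4 kcal/mol in electronic energy above the separated molecules at B3LYP-D3(BJ)/def2-SVP in the gas phase. The same functional and basis set with the correction term left off yields a barrier of 16.7 kcal/mol in electronic energy above the separated molecules at B3LYP/def2-SVP//B3LYP-D3(BJ)/def2-SVP in the gas phase. Next in line comes a barrier of 19.2 kcal/mol in electronic energy above the separated molecules at M06-2X/def2-TZVP//B3LYP-D3(BJ)/def2-SVP in the gas phase. The remaining level puts the step at a barrier of 19.7 kcal/mol in electronic energy above the separated molecules at ωB97M-V/def2-TZVP//B3LYP-D3(BJ)/def2-SVP in the gas phase.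

Now the differences, in the same order of levels. Set against B3LYP-D3(BJ)/def2-SVP, B3LYP/def2-SVP//B3LYP-D3(BJ)/def2-SVP raises the barrier, counted from the separated molecules, by 4.3 kcal/mol, both in electronic energy in the gas phase. Set against B3LYP-D3(BJ)/def2-SVP, M06-2X/def2-TZVP//B3LYP-D3(BJ)/def2-SVP raises the barrier, counted from the separated molecules, by 6.8 kcal/mol, both in electronic energy in the gas phase. Set against B3LYP-D3(BJ)/def2-SVP, ωB97M-V/def2-TZVP//B3LYP-D3(BJ)/def2-SVP raises the barrier, counted from the separated molecules, by 7.3 kcal/mol, both in electronic energy in the gas phase.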